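I start with the drawing. The anion `C[C:2](=O)[O:4][N-:9][C:8](=O)[CH3:3]` carries its formal negative charge on N9. N9 has two neighbours, C8 and O4. C8 is a carbonyl carbon, and the methyl carbon C3 is bonded to it. O4 links N9 to C2, and C2 is a second carbonyl carbon with a methyl group of its own.

Now I write the whole step down: `C[C:2](=O)[O:4][N-:9][C:8](=O)[CH3:3]>>O=[C:8]=[N:9][CH3:3].C[C:2](=O)[O-:4]`. The step drawn here, read from left to right, is a Lossen rearrangement of an O-acyl hydroxamate anion to an isocyanate and a carboxylate ion. I read the changes off the two sides. C3-N9 forms. C3-C8 breaks. N9-O4 breaks. C8-N9 rises to a double bond. So the methyl carbon C3 changes partner, from C8 to N9. O4 leaves N9 and stays on C2, in the carboxylate ion `CC(=O)[O-]`. C3, N9 and C8 remain in one molecule, `CN=C=O`.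

I have three things to settle: the height of the climb, the place of the transition state on the way, and the order of the bond changes. For that I need a scale for energies and a scale for bonds. I fix both now. Here, what follows is electronic energy at B3LYP-D3(BJ)/ma-def2-SVP (with p functions on hydrogen) in a conductor-like polarizable continuum model of water wherever nothing else is named, with each barrier counted from the minimum at the reactant end of the path; the geometries were optimised in that medium too. Also, by bond order is meant the Wiberg bond order in the IAO basis, by charge the IAO charge.

I begin with the three drawn bonds at C3, C8 and N9, near the start of the stretch. 3% into the stretch of the path in which the bonds change, the electronic energy at B3LYP-D3(BJ)/ma-def2-SVP (with p functions on hydrogen) in a conductor-like polarizable continuum model of water stands at 9.3 kcal/mol above the minimum at the reactant end of the path; C3-N9 is 2.34 Å long (bond order 0.03), C3-C8 is 1.55 Å long (0.94), N9-O4 is 1.66 Å long (0.79).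

How high is the climb? The step has a barrier in electronic energy above the minimum at the reactant end of the path at B3LYP-D3(BJ)/ma-def2-SVP (with p functions on hydrogen) in a conductor-like polarizable continuum model of water that comes to 28.0 kcal/mol. Beside it stands a barrier in electronic energy above the minimum at the reactant end of the path at ωB97M-V/def2-TZVP//B3LYP-D3(BJ)/ma-def2-SVP (with p functions on hydrogen) in a conductor-like polarizable continuum model of water that comes to 30.5 kcal/mol. I note the shape of the profile: the path has a single stage.

Where does the transition state lie? The transition state lies at 45% of the stretch of the path in which the bonds change. And what do the three bonds look like at that saddle point? 45% into the stretch of the path in which the bonds change, the electronic energy at B3LYP-D3(BJ)/ma-def2-SVP (with p functions on hydrogen) in a conductor-like polarizable continuum model of water stands at 28.0 kcal/mol above the minimum at the reactant end of the path; C3-N9 is 2.02 Å long (bond order 0.34), C3-C8 is 1.71 Å long (0.58), N9-O4 is 2.20 Å long (0.22). How far have the bond changes come there? Judged by how far the bond changes have come at the transition state, 50% on average (under 40% early, over 60% late), the transition state is central; the per cent of the stretch says where it lies on the way, which is another measure.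

Do the bonds change together or one after the other? Along the path C3-N9 lags behind N9-O4, and along the path C3-C8 lags behind N9-O4. Where along the stretch does each bond reach its midpoint? N9-O4 is half changed at 32% of the stretch of the path in which the bonds change; C3-C8 is half changed at 50% of that stretch; C3-N9 is half changed at 56% of that stretch.

The final point I take looks at the same three bonds again, with C3 and N9 in view. 100% into the stretch of the path in which the bonds change, the electronic energy at B3LYP-D3(BJ)/ma-def2-SVP (with p functions on hydrogen) in a conductor-like polarizable continuum model of water stands at 12.6 kcal/mol below the minimum at the reactant end of the path; C3-N9 is 1.50 Å long (bond order 0.91), C3-C8 is 2.13 Å long (0.06), N9-O4 is 2.72 Å long (0.01). At 100% of that stretch the path is not yet at its end: the energy there lies 19.7 kcal/mol above the minimum at the product end of the path. Overall the calculation gives a -32.3 kcal/mol reaction energy in electronic energy between the minima at the two ends of the path at B3LYP-D3(BJ)/ma-def2-SVP (with p functions on hydrogen) in a conductor-like polarizable continuum model of water.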